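`CC1(C)[C@@H](C=O)[C@H:1]2[CH:9]=[CH:8][C@@H:2]1[C:4](=O)[O:3]2`

Let us write the step on the board and look at what has to go, the bonds C2-C4 and C1-O3: `CC1(C)[C@@H](C=O)[C@H:1]2[CH:9]=[CH:8][C@@H:2]1[C:4](=O)[O:3]2>>O=[C:4]=[O:3].CC1(C)[C@@H](C=O)[CH:1]=[CH:9][CH:8]=[CH:2]1`. As drawn, from left to right, this step is a retro-Diels-Alder loss of carbon dioxide from the bicyclic adduct of a 2-pyrone and an alkene.

In the drawing, C4 and O3 form the bridge of the bicyclic frame, and C4 carries its carbonyl oxygen. With C2-C4 and C1-O3 broken, that bridge leaves as carbon dioxide, `O=[C:4]=[O:3]`, and O3-C4 rises to a double bond. In the carbon ring that stays, C8-C9 drops to a single bond, while C2-C8 and C9-C1 each rise to a double bond. That ring has six carbons, and the aldehyde group and the two methyl groups stand on its two unlabelled ring carbons, which gives `CC1(C)C=CC=C[C@@H]1C=O`.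

How high is the saddle point that takes these bonds apart? How far does that number differ from one level to the next? And on which side of zero does the reaction energy come out?

The saddle point and the minima on both sides are optimised at B3LYP-D3(BJ)/def2-SVP; every other level is a single point on those geometries. The level here is B3LYP-D3(BJ)/def2-SVP in the gas phase and the kind of energy electronic energy, save where another is named; a barrier is measured from the reactant at its lowest located minimum. Our starting figure is a barrier of 34.5 kcal/mol at B3LYP-D3(BJ)/def2-SVP in the gas phase, in electronic energy, above the reactant at its lowest located minimum.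

We now go through the other levels, one name after another, each basis set in its turn. Next comes a barrier of 39.8 kcal/mol at PBE0-D3(BJ)/def2-SVP//B3LYP-D3(BJ)/def2-SVP in the gas phase, in electronic energy, above the reactant at its lowest located minimum. Then we write down a barrier of 41.8 kcal/mol at ωB97X-D/def2-SVP//B3LYP-D3(BJ)/def2-SVP in the gas phase, in electronic energy, above the reactant at its lowest located minimum. Beside it goes a barrier of 37.9 kcal/mol at ωB97X-D/6-311+G(d,p)//B3LYP-D3(BJ)/def2-SVP in the gas phase, in electronic energy, above the reactant at its lowest located minimum. The next line holds a barrier of 41.5 kcal/mol at M06-2X/def2-TZVP//B3LYP-D3(BJ)/def2-SVP in the gas phase, in electronic energy, above the reactant at its lowest located minimum. The column closes with a barrier of 41.0 kcal/mol at ωB97M-V/def2-TZVP//B3LYP-D3(BJ)/def2-SVP in the gas phase, in electronic energy, above the reactant at its lowest located minimum.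

Now the other end of the path, with carbon dioxide and the ring as separate molecules. We begin again with a -3.1 kcal/mol reaction energy at B3LYP-D3(BJ)/def2-SVP in the gas phase, in electronic energy, between the separate, relaxed molecules of the two sides. Next on the board stands a 4.0 kcal/mol reaction energy at PBE0-D3(BJ)/def2-SVP//B3LYP-D3(BJ)/def2-SVP in the gas phase, in electronic energy, between the separate, relaxed molecules of the two sides. Then we have a 0.1 kcal/mol reaction energy at ωB97X-D/def2-SVP//B3LYP-D3(BJ)/def2-SVP in the gas phase, in electronic energy, between the separate, relaxed molecules of the two sides. Beside it stands a -5.7 kcal/mol reaction energy at ωB97X-D/6-311+G(d,p)//B3LYP-D3(BJ)/def2-SVP in the gas phase, in electronic energy, between the separate, relaxed molecules of the two sides. We add a -3.9 kcal/mol reaction energy at M06-2X/def2-TZVP//B3LYP-D3(BJ)/def2-SVP in the gas phase, in electronic energy, between the separate, relaxed molecules of the two sides. This column closes with a -2.3 kcal/mol reaction energy at ωB97M-V/def2-TZVP//B3LYP-D3(BJ)/def2-SVP in the gas phase, in electronic energy, between the separate, relaxed molecules of the two sides.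

Back to the barriers, each set against the one at the level of the geometries. In the order of our list, from B3LYP-D3(BJ)/def2-SVP to PBE0-D3(BJ)/def2-SVP//B3LYP-D3(BJ)/def2-SVP the barrier, counted from the reactant at its lowest located minimum, rises by 5.3 kcal/mol; both barriers are in electronic energy in the gas phase. Next, from B3LYP-D3(BJ)/def2-SVP to ωB97X-D/def2-SVP//B3LYP-D3(BJ)/def2-SVP the barrier, counted from the reactant at its lowest located minimum, rises by 7.3 kcal/mol; both barriers are in electronic energy in the gas phase. With the other basis set, from B3LYP-D3(BJ)/def2-SVP to ωB97X-D/6-311+G(d,p)//B3LYP-D3(BJ)/def2-SVP the barrier, counted from the reactant at its lowest located minimum, rises by 3.4 kcal/mol; both barriers are in electronic energy in the gas phase. Then, from B3LYP-D3(BJ)/def2-SVP to M06-2X/def2-TZVP//B3LYP-D3(BJ)/def2-SVP the barrier, counted from the reactant at its lowest located minimum, rises by 7.0 kcal/mol; both barriers are in electronic energy in the gas phase. Finally, from B3LYP-D3(BJ)/def2-SVP to ωB97M-V/def2-TZVP//B3LYP-D3(BJ)/def2-SVP the barrier, counted from the reactant at its lowest located minimum, rises by 6.5 kcal/mol; both barriers are in electronic energy in the gas phase.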